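Which bonds have to be made and broken in `N#C[C:1]([O:2][CH2:9][CH:6]=[CH2:5])=[S:4]>>N#C[C:1](=[O:2])[S:4][CH2:5][CH:6]=[CH2:9]`? S4-C5 has to form, and O2-C9 has to break. As drawn, from left to right, this step is a concerted [3,3] rearrangement of an O-allylic thiono compound to the S-allylic thiolo compound. What is the reactant? It is `[CH2:5]=[CH:6][CH2:9][O:2][C:1](=[S:4])C#N`: C1 carries the cyano group, a double bond to S4 and a single bond to O2, and O2 carries a three-carbon chain through its methylene carbon C9. That chain runs on to C6, which bears one hydrogen, and ends in the terminal methylene C5, joined to C6 by a double bond. What is new in the product, `[CH2:9]=[CH:6][CH2:5][S:4][C:1](=[O:2])C#N`? C1-O2 rises to a double bond, S4-C1 drops to a single bond, C9-C6 rises to a double bond and C6-C5 drops to a single bond. S4 now bears the chain through C5, and C9 is the terminal methylene. And at the saddle point? The six reacting atoms form a ring, a boat. Geometries from B3LYP-D3(BJ)/def2-SVP; on them electronic energies in the gas phase, barriers from the reactant at its lowest located minimum. 27.2 kcal/mol at B3LYP/def2-SVP, 25.7 kcal/mol at B3LYP-D3(BJ)/def2-SVP: this step's barrier moves by -1.5 kcal/mol between the two. Among the 201 steps of its class computed alike the median move is -2.2 kcal/mol; between -3.5 kcal/mol and -1.0 kcal/mol lie eight of ten: this step lies inside that span. What carries over to a next step computed alike is the barrier at B3LYP/def2-SVP plus the class's median, with an allowance of 1.3 kcal/mol, as an estimate of the barrier at B3LYP-D3(BJ)/def2-SVP: in the class itself that held for eight of ten or more of the steps. Taken as it is, this step's barrier at B3LYP/def2-SVP misses the one at B3LYP-D3(BJ)/def2-SVP by 1.5 kcal/mol; once the median is added the distance is 0.7 kcal/mol (the sum: 25.0 kcal/mol): within the allowance. This step belongs to the 201 steps counted.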